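`c1cc([N+:8](=[CH2:4])[CH-:3]/[CH:7]=[CH:2]\[CH3:9])ccn1`

On the left, N8 carries a pyridine ring through the ring carbon opposite the ring nitrogen, and its other two substituents are the methylene C4 and the chain that starts at C3: `c1cc([N+:8](=[CH2:4])[CH-:3]/[CH:7]=[CH:2]\[CH3:9])ccn1>>c1cc([N:8]([CH3:4])/[CH:3]=[CH:7]\[CH:2]=[CH2:9])ccn1`. The step drawn here, read from left to right, is a [1,6] shift of hydrogen from a methyl group, cis to the dipole on the far carbon of the vinyl group, to the methylene end of a vinyl azomethine ylide, giving an N-methyl-1-aminodiene. In the reactant, N8 bears the formal positive charge and is double-bonded to C4, which has two hydrogens. C3, also on N8, bears the formal negative charge and one hydrogen. C3 is joined to C7, C7 is double-bonded to C2, and C2 carries the methyl carbon C9, which holds the migrating H9. H9-C9 breaks and H9-C4 forms. Along the chain, C9-C2 rises to a double bond, C2-C7 drops to a single bond and C7-C3 rises to a double bond, while N8-C4 drops to a single bond. The product has no formal charges: C4 is now a methyl group on N8, C9 is a terminal methylene, and N8 bears the new diene through C3. Counted from the reactant at its lowest located minimum: electronic energies, gas phase, geometries from B3LYP-D3(BJ)/def2-SVP throughout. The barrier of this step: 9.4 kcal/mol at B3LYP/def2-SVP; 7.2 kcal/mol at B3LYP-D3(BJ)/def2-SVP; the move, -2.2 kcal/mol. Computed alike, 127 steps of its class show a median move of -1.5 kcal/mol; between -2.2 kcal/mol and -0.2 kcal/mol fall eight of ten moves: this step lies at the lower edge of that span. For a next step of this class computed alike: add the class's median to the barrier at B3LYP/def2-SVP and allow for 1.3 kcal/mol: in eight of ten or more of these steps the sum lay that near the barrier at B3LYP-D3(BJ)/def2-SVP. With nothing added this step's barriers at B3LYP/def2-SVP and at B3LYP-D3(BJ)/def2-SVP lie 2.2 kcal/mol apart; the class's median added gives a sum of 7.9 kcal/mol, 0.7 kcal/mol away: within the allowance. This step is not among the 127 steps counted.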